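You start at the reacting atoms, with the groups drawn on them in `C[C:6]#[N+:3][N-:2][C:1](c1ccncc1)=[C:10](C)[CH3:5]>>C/[CH:6]=[N:3]/[N:2]=[C:1](/c1ccncc1)[C:10](C)=[CH2:5]`: C5 is a methyl carbon on C10, C10 carries a second methyl group, C6 carries a methyl group of its own, and C1, next door to C10, carries a pyridine ring through the ring carbon opposite the ring nitrogen. The step drawn here, read from left to right, is a [1,6] shift of hydrogen from a methyl group, cis to the dipole on the far carbon of the vinyl group, to the nitrile carbon of an N-vinyl nitrile imine, giving an azine. This shift is one of two rival steps of this nitrile imine, and this calculation does not show it to beat the other, ring closure to a 4H-pyrazole. What stands on the left? A nitrile imine, with a formal plus charge on N3 and a formal minus charge on N2, and with C1 and C10 drawn as the vinyl group on N2. What stands on the right? An azine with no formal charge anywhere, and with an isopropenyl group on C1 whose methylene end is C5. Which bonds are new, and which are gone? H5-C6 forms and H5-C5 breaks. And among the bonds between heavy atoms? C5-C10 rises to a double bond, C1-N2 rises to a double bond, and C10-C1 drops to a single bond. N3-C6, drawn triple on the left, is drawn double on the right.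

The class is one in which one molecule becomes another; for both reaction energies the reactant side's energy is taken off the product side's: a difference between the reactant and the product, each at its lowest located minimum; everything here is at B3LYP-D3(BJ)/def2-SVP in the gas phase, the geometries and harmonic frequencies too; ideal gases, 1 atm for each species, 298.15 K: so the free energies are defined; the entropy term is the step's change of entropy times minus the temperature, and entropy that is lost gives that term a plus sign. In electronic energy the reaction energy is -20.6 kcal/mol, in free energy -19.3 kcal/mol: this step's correction comes to +1.3 kcal/mol. The entropy term alone comes to +1.2 kcal/mol: as many molecules leave as entered, and what changes is mostly vibration; beside the entropy term stands +0.1 kcal/mol of zero-point energy and thermal enthalpy. For the 17,607 computed steps of whatever class in which one molecule becomes another, the largest with 26 non-hydrogen atoms, the median of the corrections is +0.1 kcal/mol and four in five fall between -1.6 kcal/mol and +3.1 kcal/mol; without a class to go by, the rule by the count of molecules gives the estimate: the electronic reaction energy itself, with a margin of 3.0 kcal/mol. Among 99 counted steps of this class the median correction is +1.4 kcal/mol; +0.6 kcal/mol to +2.5 kcal/mol holds four in five; this step's own correction lies inside that range. The class's own rule puts the reaction energy in free energy of a further step of the class at its electronic reaction energy plus 1.4 kcal/mol, margin 1.1 kcal/mol, and at least four in five of the counted corrections lie that near the median; neither margin says how accurate a reaction energy is at this level: each measures the spread of the correction; 1.1 kcal/mol on a median correction of 1.4 kcal/mol: more than half: what the class adds for a further step is the direction of the correction more than a number. Worked on this step, the rule by the count of molecules keeps -20.6 kcal/mol; the calculation has -19.3 kcal/mol; the two lie 1.3 kcal/mol apart, inside the count's margin of 3.0 kcal/mol. With the class known, -20.6 kcal/mol plus 1.4 kcal/mol comes to -19.2 kcal/mol, which leaves 0.1 kcal/mol to the computed -19.3 kcal/mol, inside the class's margin of 1.1 kcal/mol; on this step the class's rule is the closer of the two.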